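The 2-thienyl member: `CO[C@:7]12[CH:2]=[CH:9][C@H:11]([O:1][C:10]1=O)[C:5](c1cccs1)=[CH:4]2>>CO[c:7]1[cH:2][cH:9][cH:11][c:5](-c2cccs2)[cH:4]1.O=[C:10]=[O:1]`. The trifluoromethyl member: `CO[C@@:7]12[CH:2]=[CH:9][C@@H:11]([O:1][C:10]1=O)[C:5](C(F)(F)F)=[CH:4]2>>CO[c:7]1[cH:2][cH:9][cH:11][c:5](C(F)(F)F)[cH:4]1.O=[C:10]=[O:1]`.

The pair shown is made of two reactions of a single class: from left to right as drawn, a retro-Diels-Alder loss of carbon dioxide from the bicyclic adduct of a 2-pyrone and an alkyne each time.

The single change between the two structures is the group on C5: the 2-thienyl member carries a 2-thienyl ring there, and the trifluoromethyl member a trifluoromethyl group. On the left-hand side of each reaction stands one bicyclic molecule. Its two bridgehead carbons are C7, which bears the methoxy group, and C11, which bears a hydrogen. Three bridges join them: C2 and C9, linked by a double bond; C4 and C5, also linked by a double bond; and the lactone bridge of C10, with its carbonyl oxygen, and O1. On the right-hand side stand two molecules: a benzene ring carrying the methoxy group and the varied group, and carbon dioxide.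

In both reactions two bonds are gone, C7-C10 and C11-O1. O1-C10 rises to a double bond in the carbon dioxide. The six carbons C7, C2, C9, C11, C5 and C4 make up the benzene ring: C7-C2, C7-C4, C9-C11 and C11-C5 gain double-bond character, and C2-C9 and C4-C5, drawn double on the left-hand side, are ring bonds on the right-hand side.

C5 itself holds neither of the two bonds that break. On the left-hand side the varied group sits on this alkene carbon, next to C11 and two bonds from C7 by way of C4. On the right-hand side it sits on the same carbon, now a ring atom between C11 and C4.

Two reaction energies within 1.0 kcal/mol of each other are too close to call; otherwise the more negative one is named as the lower; a reaction energy is, for both members, the difference between the separate, relaxed molecules of the two sides, left-hand side subtracted from right-hand side; the same structures, optimised at B3LYP-D3(BJ)/def2-SVP, are used for both kinds of energy, and the harmonic frequencies come from that level; the reaction energies compared come from the single level B3LYP-D3(BJ)/def2-SVP, for the gas phase; a molecule's zero-point-corrected energy takes in, beside the electronic energy, the energy that its harmonic vibrations keep at absolute zero.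

Taken in electronic energy, the reaction energy is -51.9 kcal/mol in the 2-thienyl member's case and -54.3 kcal/mol in the trifluoromethyl member's: a difference of 2.4 kcal/mol, and the trifluoromethyl member lies lower.

For the reaction energy in the zero-point-corrected energy the calculation returns -53.4 kcal/mol for the 2-thienyl member and -55.8 kcal/mol for the trifluoromethyl member: a difference of 2.4 kcal/mol, and the trifluoromethyl member lies lower.

The trifluoromethyl member's reaction energy less the 2-thienyl member's equals the energy of an exchange on paper, in which the trifluoromethyl member's reaction runs forwards and the 2-thienyl member's backwards.

The 2-thienyl member's reaction energy shifts by -1.5 kcal/mol between electronic energy and the zero-point-corrected energy; the trifluoromethyl member's shifts by -1.5 kcal/mol; the difference is -2.4 kcal/mol both times: unchanged to the tenth.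

Within the class (326 counted pairs from 245 reactions), a pair's difference changes by a median of 0.1 kcal/mol, against 1.8 kcal/mol for a reaction energy alone, both as sizes; in eight pairs out of ten the change is 0.2 kcal/mol or less; of 247 pairs with a lower member in electronic energy, that member is still the lower in the zero-point-corrected energy in 240, the other one in none, and the call is too close in 7; that count includes this pair.

If a further pair from the class is to be judged, take the difference in the zero-point-corrected energy to be its value in electronic energy: within 0.2 kcal/mol of that value eight times out of ten; the lower member stays the lower in 240 of 247 pairs that can be ranked; single reaction energies are shifted at least twice as much, 1.8 kcal/mol against 0.1 kcal/mol in the median; the 0.2 kcal/mol reflects how the differences scatter, not how accurate the harmonic treatment is.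

The rule holds exactly here: the difference is the same to the tenth at both settings; the ranking is the same both times: the trifluoromethyl member lies lower in electronic energy and in the zero-point-corrected energy.

How often such an estimate holds was counted on some computed cases of the class; for further cases it may hold less often.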